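Which groups sit on the reacting atoms of `C=C/[CH:1]=[N+:8](/C)[O-:3].C/[CH:6]=[N:7]/C>>C=C[C@@H:1]1[N:8](C)[O:3][C@@H:6](C)[N:7]1C`? In `C=C/[CH:1]=[N+:8](/C)[O-:3]`, C1 bears one hydrogen and a vinyl group, N8 bears a methyl group, and O3 is bonded to N8 alone. In `C/[CH:6]=[N:7]/C`, C6 bears one hydrogen and a methyl group, and N7 bears a methyl group. The step drawn here, read from left to right, is a 1,3-dipolar cycloaddition of a nitrone to an imine.

Where do the double bonds and the formal charges lie? In the nitrone, a double bond joins C1 and N8, N8 carries a formal positive charge and O3 a formal negative charge, so C1, N8 and O3 make up a chain of three atoms. In the imine, a double bond joins C6 and N7.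

Which bonds form? There are two, each joining an end of the nitrone chain to an atom of the imine. C1-N7 forms between the nitrone carbon and the imine nitrogen, and O3-C6 forms between the nitrone oxygen and the imine carbon.

What becomes of the drawn double bonds? C1-N8 drops to a single bond, and N7-C6 drops to a single bond.

What shape do the reacting atoms take at the saddle point? There C1, N8, O3, C6 and N7 form a ring of five atoms, and the transition state is endo.

What is new in `C=C[C@@H:1]1[N:8](C)[O:3][C@@H:6](C)[N:7]1C`? It contains a ring of five atoms, closed by the two new bonds, and N8 and O3 carry formal charges in it nowhere. C1 now bears N7 beside N8, and keeps its hydrogen and its vinyl group, whose double bond stands as drawn. C6 now bears O3 beside N7, and keeps its hydrogen and its methyl group. C1 and C6 are stereocentres, each with the configuration drawn.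

Both barriers are electronic energies in the gas phase, counted from the separated molecules, on geometries from B3LYP-D3(BJ)/def2-SVP. At B3LYP-D3(BJ)/def2-SVP this step's barrier is 18.0 kcal/mol, at ωB97M-V/def2-TZVP 20.8 kcal/mol: a move by +2.8 kcal/mol. That move has a median of +3.1 kcal/mol in its class (47 steps computed alike) and runs from +2.1 kcal/mol to +4.1 kcal/mol in eight of ten: this step lies inside that span. In eight of ten or more of these steps the class's median, added to the barrier at B3LYP-D3(BJ)/def2-SVP, gave the barrier at ωB97M-V/def2-TZVP to within 1.0 kcal/mol: on a next step of the class computed alike allow for that much. For this step the sum is 21.1 kcal/mol and the barrier at ωB97M-V/def2-TZVP 20.8 kcal/mol: 0.3 kcal/mol apart, within the allowance; taken as it is, the barrier at B3LYP-D3(BJ)/def2-SVP misses that at ωB97M-V/def2-TZVP by 2.8 kcal/mol; this step is one of the 47 steps counted.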